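Reading the drawing before anything else: `Br[C:1]([CH:7]=[CH2:9])=[CH2:5].CC1(C)CC(C)(C)[C:2]1=[S:4]>>CC1(C)CC(C)(C)[C:2]12[CH2:5][C:1](Br)=[CH:7][CH2:9][S:4]2`. On the diene, bromine sits on C1, one of the two inner carbons, and C7 is the other inner carbon. The two ends, C5 and C9, are bare methylene ends. On the other partner, C2 carries S4 and belongs to a four-membered ring, and each ring carbon next to C2 bears two methyl groups.

Two bonds form: C5-C2 and C9-S4. C2-S4 drops to a single bond. C5-C1 drops to a single bond. C7-C9 drops to a single bond. C1-C7 rises to a double bond. Bromine stays on C1. The product is `CC1(C)CC(C)(C)[C:2]12[CH2:5][C:1](Br)=[CH:7][CH2:9][S:4]2`, where C2 is a spiro centre shared by the four-membered ring and a new six-membered ring of C2, C5, C1, C7, C9 and S4.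

As drawn, from left to right, this step is a hetero-Diels-Alder reaction of a diene with a thiocarbonyl compound.

The saddle point and the minima on both sides were optimised at B3LYP-D3(BJ)/def2-SVP, and every other level here is a single point on those structures. Open questions: how high is the barrier at each level, what reaction energy does each level give, and how far is each barrier from the number at the geometry's own level?

The setting, unless another is named: electronic energy, B3LYP-D3(BJ)/def2-SVP, the gas phase, with a barrier measured from the separated molecules. The reference number from the calculation is a 12.8 kcal/mol barrier in electronic energy above the separated molecules at B3LYP-D3(BJ)/def2-SVP in the gas phase. Now the other levels on those structures, one basis set after another. The first single point gives a 26.1 kcal/mol barrier in electronic energy above the separated molecules at B3LYP/6-31G(d)//B3LYP-D3(BJ)/def2-SVP in the gas phase. Its partner in this pair comes out at a 25.2 kcal/mol barrier in electronic energy above the separated molecules at B3LYP/def2-SVP//B3LYP-D3(BJ)/def2-SVP in the gas phase. Next in line stands a 13.6 kcal/mol barrier in electronic energy above the separated molecules at B3LYP-D3(BJ)/6-31G(d)//B3LYP-D3(BJ)/def2-SVP in the gas phase. The two remaining levels bring in other functionals. One of them gives a 19.0 kcal/mol barrier in electronic energy above the separated molecules at M06-2X/def2-TZVP//B3LYP-D3(BJ)/def2-SVP in the gas phase. The other gives a 14.2 kcal/mol barrier in electronic energy above the separated molecules at PBE0-D3(BJ)/def2-TZVP//B3LYP-D3(BJ)/def2-SVP in the gas phase.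

Now the reaction energies, with the geometry's own level at the head of the line. The calculation there arrives at a -34.5 kcal/mol reaction energy in electronic energy between the separate, relaxed molecules of the two sides at B3LYP-D3(BJ)/def2-SVP in the gas phase. The next pair of levels gives a -19.7 kcal/mol reaction energy in electronic energy between the separate, relaxed molecules of the two sides at B3LYP/6-31G(d)//B3LYP-D3(BJ)/def2-SVP in the gas phase and a -21.3 kcal/mol reaction energy in electronic energy between the separate, relaxed molecules of the two sides at B3LYP/def2-SVP//B3LYP-D3(BJ)/def2-SVP in the gas phase. Then comes a -32.9 kcal/mol reaction energy in electronic energy between the separate, relaxed molecules of the two sides at B3LYP-D3(BJ)/6-31G(d)//B3LYP-D3(BJ)/def2-SVP in the gas phase. The two remaining levels give a -34.2 kcal/mol reaction energy in electronic energy between the separate, relaxed molecules of the two sides at M06-2X/def2-TZVP//B3LYP-D3(BJ)/def2-SVP in the gas phase and a -39.0 kcal/mol reaction energy in electronic energy between the separate, relaxed molecules of the two sides at PBE0-D3(BJ)/def2-TZVP//B3LYP-D3(BJ)/def2-SVP in the gas phase.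

Back to the barriers, level by level, in the same order. How far is each one from the reference number? Taking the first single point, set against B3LYP-D3(BJ)/def2-SVP, B3LYP/6-31G(d)//B3LYP-D3(BJ)/def2-SVP raises the barrier, counted from the separated molecules, by 13.3 kcal/mol; both barriers are in electronic energy in the gas phase. With the second basis set, set against B3LYP-D3(BJ)/def2-SVP, B3LYP/def2-SVP//B3LYP-D3(BJ)/def2-SVP raises the barrier, counted from the separated molecules, by 12.4 kcal/mol; both barriers are in electronic energy in the gas phase. For the next level in line, set against B3LYP-D3(BJ)/def2-SVP, B3LYP-D3(BJ)/6-31G(d)//B3LYP-D3(BJ)/def2-SVP moves the barrier, counted from the separated molecules, by 0.8 kcal/mol: the two values count as about the same; both barriers are in electronic energy in the gas phase. Turning to the other functionals, set against B3LYP-D3(BJ)/def2-SVP, M06-2X/def2-TZVP//B3LYP-D3(BJ)/def2-SVP raises the barrier, counted from the separated molecules, by 6.2 kcal/mol; both barriers are in electronic energy in the gas phase. Finally, set against B3LYP-D3(BJ)/def2-SVP, PBE0-D3(BJ)/def2-TZVP//B3LYP-D3(BJ)/def2-SVP raises the barrier, counted from the separated molecules, by 1.4 kcal/mol; both barriers are in electronic energy in the gas phase.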